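Start with what sits on the reacting atoms in `N#Cc1ccc([C@@:3]2(c3ccccc3)[CH2:7][C:6](=O)[O:2]2)cc1>>N#Cc1ccc([C:3](c2ccccc2)=[CH2:7])cc1.O=[C:6]=[O:2]`: C3 carries two aryl groups, and C7 next to it is a methylene group with no substituent. The step drawn here, read from left to right, is a loss of carbon dioxide from a beta-lactone ([2+2] cycloreversion to an alkene).

The reactant `N#Cc1ccc([C@@:3]2(c3ccccc3)[CH2:7][C:6](=O)[O:2]2)cc1` is one neutral molecule built around a four-membered ring of C3, C7, C6 and O2. C3 is a quaternary stereocentre, drawn with a defined configuration. Its four bonds go to the ring oxygen O2, to the ring methylene C7, to a plain phenyl ring and to another phenyl ring that has a cyano group para to the point of attachment. C7 bears two hydrogens and links C3 to C6. C6 is the carbonyl carbon of the ring ester: it has a double bond to an unlabelled oxygen and single bonds to O2 and C7. O2 bridges C6 and C3. Neither aryl ring nor the cyano group has a bond on the list of changes, and no hydrogen moves: C7 has its two hydrogens on both sides of the arrow.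

Two bonds of the ring break, C7-C6 and C3-O2. C7-C3 rises to a double bond, and O2-C6 rises to a double bond. New in `[CH2:7]=[C:3](c1ccccc1)c1ccc(C#N)cc1` is the double bond between C3, which keeps both aryl groups and is no longer a stereocentre, and C7, now a terminal methylene. The other product, `O=[C:6]=[O:2]`, has C6 doubly bonded to both its oxygens.

Barriers from the reactant at its lowest located minimum, in electronic energy, in the gas phase, on geometries optimised at B3LYP-D3(BJ)/def2-SVP. At M06-2X/def2-TZVP this step's barrier is 36.0 kcal/mol, at ωB97M-V/def2-TZVP 36.1 kcal/mol: a move by +0.1 kcal/mol. For that change the class's median is -0.6 kcal/mol over 166 steps computed alike; eight of ten lie between -1.2 kcal/mol and 0.0 kcal/mol; this step lies over the upper end of that span. In eight of ten or more of these steps the class's median, added to the barrier at M06-2X/def2-TZVP, gave the barrier at ωB97M-V/def2-TZVP to within 0.6 kcal/mol: on a next step of the class computed alike allow for that much. On this step itself 36.0 kcal/mol with the median added gives 35.4 kcal/mol, 0.7 kcal/mol from the 36.1 kcal/mol at ωB97M-V/def2-TZVP: outside that allowance.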